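`CC(C)CC1([S@H+:1][SiH2-:4])CC1`

The sulfur atom S1 stands on a cyclopropane carbon that also bears an isobutyl group, and the silicon atom Si4 bound to S1 carries two hydrogens of its own: `CC(C)CC1([S@H+:1][SiH2-:4])CC1>>CC(C)CC1([S:1][SiH3:4])CC1`. As drawn, from left to right, this step is a shift of a hydrogen from sulfur to silicon in the Lewis adduct of a silylene with a single thiol molecule, the second half of the insertion into the S-H bond, computed in the gas phase. The left side is `CC(C)CC1([SH+:1][SiH2-:4])CC1`, one molecule with no net charge, in which S1 bears H1 and a formal positive charge, while Si4 bears a formal negative charge. S1 has three bonds there and is drawn as a stereocentre, and Si4 has three bonds as well. The right side is the silyl sulfide `CC(C)CC1([S:1][SiH3:4])CC1`, again one molecule, with no formal charge on any atom. On this side Si4-H1 is the new bond, and S1-H1 is gone. Si4 now has four bonds, and S1 has two and is no longer a stereocentre. Geometries, harmonic frequencies and energies are all computed at B3LYP-D3(BJ)/def2-SVP in the gas phase; the class is one in which one molecule becomes another; for both reaction energies the reactant side's energy is taken off the product side's: a difference between the reactant and the product, each at its lowest located minimum; ideal gases, 1 atm for each species, 298.15 K: so the free energies are defined; the entropy term is the step's change of entropy times minus the temperature, and entropy that is lost gives that term a plus sign. The electronic reaction energy of this step, -43.6 kcal/mol, becomes -43.1 kcal/mol in free energy: the correction amounts to +0.5 kcal/mol. Over 17,607 computed steps of every class in which one molecule becomes another (up to 26 non-hydrogen atoms), +0.1 kcal/mol is the median correction, and from -1.6 kcal/mol to +3.1 kcal/mol lie four in five; without a class to go by, the rule by the count of molecules gives the estimate: the electronic reaction energy itself, with a margin of 3.0 kcal/mol. Narrowed to this class (141 counted steps) the median correction is +1.3 kcal/mol and four in five fall between +0.5 kcal/mol and +2.2 kcal/mol; this step's own correction lies at the lower end of that range. To estimate the reaction energy in free energy of a further step of this class, add 1.3 kcal/mol to its electronic reaction energy and allow a margin of 0.9 kcal/mol (that range's widest reach from the median: at least four in five of the counted corrections are inside that margin); both margins are on the correction between the two kinds of energy, neither on the level's own error; a class whose margin is over half of its median (0.9 kcal/mol on 1.3 kcal/mol) settles the correction's sign in four cases of five and leaves its size between +0.5 kcal/mol and +2.2 kcal/mol: the sign carries over, the amount does not. This step by the count of molecules: -43.6 kcal/mol unchanged, against -43.1 kcal/mol from the calculation, a gap of 0.5 kcal/mol, inside the count's margin of 3.0 kcal/mol. By the class's median, -43.6 kcal/mol plus 1.3 kcal/mol, the estimate for this step is -42.3 kcal/mol: a gap of 0.8 kcal/mol to the computed -43.1 kcal/mol, inside the class's margin of 0.9 kcal/mol; the nearer estimate is the one by the count of molecules.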